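I start with the groups on the reacting atoms. The diene is `C/[CH:7]=[CH:5]/[CH:8]=[CH:3]/Cl`. C3 carries the chlorine. C7 carries the methyl group. C5 and C8 carry one hydrogen each. The partner is `N#Cc1cccc([CH:6]=[O:1])c1`. C6 carries a hydrogen and the ring with the cyano group. O1 sits on C6 with a double bond.

The diene has two ends and the carbonyl has two ends. I see two pairings. On paths 1 and 2, C7-C6 forms and C3-O1 forms: `C/[CH:7]=[CH:5]/[CH:8]=[CH:3]/Cl.N#Cc1cccc([CH:6]=[O:1])c1>>C[C@H:7]1[CH:5]=[CH:8][C@@H:3](Cl)[O:1][C@H:6]1c1cccc(C#N)c1`. On paths 3 and 4, C3-C6 forms and C7-O1 forms: `C/[CH:7]=[CH:5]/[CH:8]=[CH:3]/Cl.N#Cc1cccc([CH:6]=[O:1])c1>>C[C@@H:7]1[CH:5]=[CH:8][C@H:3](Cl)[C@H:6](c2cccc(C#N)c2)[O:1]1`. On all four paths C5-C8 rises to a double bond and C6-O1 drops to a single bond. C7-C5 drops to a single bond, and C8-C3 drops to a single bond. Paths 1 and 2 leave the chlorine on the carbon bonded to the ring oxygen. Paths 3 and 4 leave it on the carbon bonded to C6. Within a pairing the bonds are the same, and the paths go by name: path 1 is endo, path 2 is exo, path 3 is endo, path 4 is exo. I fix that and move on.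

The forecaster reasoned that the cyano group would lower the empty orbital of the carbonyl. The forecaster reasoned that the diene would be the electron-rich partner. C6 should be the electrophilic end, and it should seek the diene terminus with the most nucleophilic character. The forecaster thought that donation from the chlorine would raise the orbital coefficient at C7 more than the methyl group would raise it at C3. The forecaster expected that paths 1 and 2 would sit below paths 3 and 4. The forecaster judged that pairing C6 with the chlorine-bearing C3 would be the poorer electronic pairing. The forecaster expected that the endo path 1 would sit below the exo path 2 because the aryl ring would gain contact over the diene. The forecaster argued that the endo path 3 would push the aryl group toward the chlorine and that the exo path 4 would sit below it.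

Unless something else is named, an energy here is an electronic energy at ωB97M-V/def2-TZVP on geometries from B3LYP-D3(BJ)/def2-SVP in the gas phase and a barrier is counted from the separated molecules. The blind forecast that the barriers would rise in the order path 1, path 2, path 4 and path 3 does not hold: in rising order of the barrier in electronic energy above the separated molecules at ωB97M-V/def2-TZVP//B3LYP-D3(BJ)/def2-SVP in the gas phase: path 3, 20.1 kcal/mol; path 4, 22.8 kcal/mol, and path 1, 23.0 kcal/mol, about the same; path 2, 26.0 kcal/mol.

I walk to the saddle points now. The reacting atoms form a ring of six atoms at the transition state on every path. Bond orders are Wiberg bond orders in the IAO basis, at B3LYP-D3(BJ)/def2-SVP.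

I take path 1. Its saddle point shows 2.05 Å for C7-C6 and 1.94 Å for C3-O1 at the transition state of path 1. C7-C6 has covered 48% of the way to its product bond order, and C3-O1 has covered 39% of the way to its product bond order.

Path 2 forms the same two bonds. Its saddle point shows 2.11 Å for C7-C6 and 1.92 Å for C3-O1 at the transition state of path 2. C7-C6 has covered 47% of the way to its product bond order, and C3-O1 has covered 40% of the way to its product bond order.

I switch to the other pairing with path 3. Its saddle point shows 2.09 Å for C3-C6 and 1.94 Å for C7-O1 at the transition state of path 3. C3-C6 has covered 46% of the way to its product bond order, and C7-O1 has covered 44% of the way to its product bond order. C3-C6 and C7-O1 are about equally far along at the transition state of path 3.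

Path 4 closes the same two bonds as path 3. Its saddle point shows 2.14 Å for C3-C6 and 1.93 Å for C7-O1 at the transition state of path 4. C3-C6 has covered 44% of the way to its product bond order, and C7-O1 has covered 43% of the way to its product bond order. At the transition state of path 4, C3-C6 and C7-O1 are about equally far along.

Where on the path do these saddle points sit? The transition state is central in all four paths.

Now I set paths 3 and 4 side by side. Path 3 is favoured over path 4, of the paths computed, and the barrier in electronic energy above the separated molecules at ωB97M-V/def2-TZVP//B3LYP-D3(BJ)/def2-SVP in the gas phase of path 3 lies 2.7 kcal/mol below that of path 4. Path 1 comes next in the comparison: the barrier in electronic energy above the separated molecules at ωB97M-V/def2-TZVP//B3LYP-D3(BJ)/def2-SVP in the gas phase of path 3 lies 2.9 kcal/mol below that of path 1. Path 2 completes it: the barrier in electronic energy above the separated molecules at ωB97M-V/def2-TZVP//B3LYP-D3(BJ)/def2-SVP in the gas phase of path 3 lies 5.9 kcal/mol below that of path 2. All four paths span a range of 5.9 kcal/mol between the lowest and the highest value of the barrier in electronic energy above the separated molecules at ωB97M-V/def2-TZVP//B3LYP-D3(BJ)/def2-SVP in the gas phase in the series.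

Now the product side. In rising order of the reaction energy in electronic energy between the separate, relaxed molecules of the two sides at ωB97M-V/def2-TZVP//B3LYP-D3(BJ)/def2-SVP in the gas phase: path 2, -28.8 kcal/mol; path 3, -26.5 kcal/mol, and path 4, -26.0 kcal/mol, about the same; path 1, -23.2 kcal/mol.

The same saddle points carry a second set of barriers, and I note each one. Path 1 has a barrier on path 1 of 18.3 kcal/mol in electronic energy above the separated molecules at B3LYP-D3(BJ)/def2-SVP in the gas phase. Path 2 has a barrier on path 2 of 21.2 kcal/mol in electronic energy above the separated molecules at B3LYP-D3(BJ)/def2-SVP in the gas phase. Path 3 has a barrier on path 3 of 14.7 kcal/mol in electronic energy above the separated molecules at B3LYP-D3(BJ)/def2-SVP in the gas phase. Path 4 has a barrier on path 4 of 17.0 kcal/mol in electronic energy above the separated molecules at B3LYP-D3(BJ)/def2-SVP in the gas phase.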